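Exam question: describe, starting from the structures, which bonds change in the step below and what the calculation gives for the energy along its path.

The reaction as drawn is `[NH:1]=[NH:5].COc1ccccc1[C:4](C)=[O:2]>>COc1ccccc1[C@H:4](C)[OH:2].[N:1]#[N:5]`. As drawn, from left to right, this step is a transfer of two hydrogens from cis-diimide to a carbonyl group.

At the reactant end stand two separate molecules. In the first, N1 and N5 are joined by a double bond, and each nitrogen carries one hydrogen: H1 sits on N1 and H5 sits on N5. In the second, C4 is double-bonded to O2 and also carries a methyl group and a six-membered ring. That ring holds a methoxy group on the carbon next to the ring carbon bonded to C4. At this end C4 has three neighbours, and neither C4 nor O2 carries a hydrogen.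

The product side can be read off in the same way. C4 has four neighbours in `COc1ccccc1[C@H:4](C)[OH:2]`: H1, O2, the methyl group and the ring. O2 carries the former H5 there. N1 and N5 end with no hydrogen at all, as `[N:1]#[N:5]`. Each of the two hydrogens therefore moves from a nitrogen to an atom of the carbonyl group, H1 to carbon and H5 to oxygen. Two bonds form and two break: H1-C4 forms, H5-O2 forms, H1-N1 breaks and N5-H5 breaks. As drawn, C4-O2 drops to a single bond and N1-N5 rises to a triple bond.

Energies and bond orders now enter. Barriers are counted from the complex of the two partners; unless something else is named they are given in electronic energy, in the gas phase, at B3LYP-D3(BJ)/def2-SVP. Bond orders are Wiberg bond orders in the IAO basis and charges are IAO charges.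

The atoms to watch are H1, with its bonds to N1 and C4, and H5, with its bonds to N5 and O2. 3% into the stretch of the path in which the bonds change, the electronic energy at B3LYP-D3(BJ)/def2-SVP in the gas phase stands at 0.9 kcal/mol above the complex of the two partners; H1-C4 is 1.87 Å long (bond order 0.08), H5-O2 is 1.63 Å long (0.13), H1-N1 is 1.07 Å long (0.82), N5-H5 is 1.07 Å long (0.78).

Where does the transition state lie? The transition state comes at 27% of the stretch of the path in which the bonds change.

How high is that transition state? The computed profile has a barrier in electronic energy above the complex of the two partners at B3LYP-D3(BJ)/def2-SVP in the gas phase that comes to 2.9 kcal/mol. Beside it, the calculation gives a barrier in electronic energy above the complex of the two partners at ωB97M-V/def2-TZVP//B3LYP-D3(BJ)/def2-SVP in the gas phase that comes to 8.6 kcal/mol.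

How far have the bond changes come at the transition state? Judged by how far the bond changes have come at the transition state, 24% on average (under 40% early, over 60% late), the transition state is early; the per cent of the stretch says where it lies on the way, which is another measure.

Do the two bonds that form and the two that break change together or one after the other? Along the path H5-O2 and H1-C4 change together, and along the path N5-H5 and H1-N1 change together. Along the path the bonds change in one stage.

Turn again to H1 and H5, with their bonds to N1, N5, C4 and O2. 97% into the stretch of the path in which the bonds change, the electronic energy at B3LYP-D3(BJ)/def2-SVP in the gas phase stands at 43.8 kcal/mol below the complex of the two partners; H1-C4 is 1.10 Å long (bond order 0.86), H5-O2 is 0.97 Å long (0.83), H1-N1 is 1.84 Å long (0.05), N5-H5 is 1.96 Å long (0.05).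

At 97% of that stretch the path is not yet at its end: the energy there lies 11.7 kcal/mol above the minimum at the product end of the path. For this step the calculation finds a reaction energy of -55.5 kcal/mol in electronic energy between the minima at the two ends of the path at B3LYP-D3(BJ)/def2-SVP in the gas phase. For steps of this kind the more reliable ωB97M-V/def2-TZVP puts the reaction energy about 9 kcal/mol lower than B3LYP-D3(BJ)/def2-SVP does, which would make it about -64 kcal/mol for this step.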